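`N#[C:4][CH2:5]/[CH:9]=[N:8]/O`

Four reacting atoms, C4, C5, C9 and N8, make up the ring at the saddle point of this step: `N#[C:4][CH2:5]/[CH:9]=[N:8]/O>>N#[C:4][N:8](O)[CH:9]=[CH2:5]`. I read the two sides the way I read any scheme. On the left, the cyano group hangs on C5, a methylene carbon. C5 is joined to C9, and C9 carries a double bond to N8, which bears the hydroxyl group. On the right, the cyano group sits on N8, the hydroxyl group has stayed where it was, and C5 and C9 make up a vinyl group. So N8-C4 forms and C5-C4 breaks. C5-C9 rises to a double bond, and C9-N8 drops to a single bond.

The saddle point and the minima on both sides were optimised at B3LYP-D3(BJ)/def2-SVP. The other levels here are single points on those geometries. How high is the barrier to this shift of the cyano group? How far does that number differ from one level to the next? What does the dispersion term contribute?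

What follows is electronic energy at B3LYP-D3(BJ)/def2-SVP in the gas phase wherever nothing else is named, with each barrier counted from the minimum at the reactant end of the path. The level of the geometries gives a 72.2 kcal/mol barrier in electronic energy above the minimum at the reactant end of the path at B3LYP-D3(BJ)/def2-SVP in the gas phase. The first single point, on the same structures, gives a 72.7 kcal/mol barrier in electronic energy above the minimum at the reactant end of the path at B3LYP/def2-SVP//B3LYP-D3(BJ)/def2-SVP in the gas phase. The second single point, with another functional and another basis set, comes out as a 76.4 kcal/mol barrier in electronic energy above the minimum at the reactant end of the path at ωB97M-V/def2-TZVP//B3LYP-D3(BJ)/def2-SVP in the gas phase.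

Now the product end of the path, with the cyano group on nitrogen. Here the calculation has a reaction energy of 20.0 kcal/mol in electronic energy between the minima at the two ends of the path at B3LYP-D3(BJ)/def2-SVP in the gas phase. The first single point gives a reaction energy of 20.4 kcal/mol in electronic energy between the minima at the two ends of the path at B3LYP/def2-SVP//B3LYP-D3(BJ)/def2-SVP in the gas phase. The second gives a reaction energy of 23.0 kcal/mol in electronic energy between the minima at the two ends of the path at ωB97M-V/def2-TZVP//B3LYP-D3(BJ)/def2-SVP in the gas phase.

Back to the barrier, and to the size of each shift, in the same order of levels. At B3LYP-D3(BJ)/def2-SVP, in electronic energy, the D3(BJ) dispersion term moves the barrier, counted from the minimum at the reactant end of the path, by 0.5 kcal/mol, which counts as about the same. For the last level, set against B3LYP-D3(BJ)/def2-SVP, ωB97M-V/def2-TZVP//B3LYP-D3(BJ)/def2-SVP raises the barrier, counted from the minimum at the reactant end of the path, by 4.2 kcal/mol, both in electronic energy in the gas phase.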